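`c1cc([N+:2]([CH-:9][CH:8]=[CH2:3])=[CH2:1])ccn1`

What does the step below make and lose, bond by bond? A pyridyl group stands on N2 and a vinyl group, made of C8 and C3, stands on C9 in the reaction `c1cc([N+:2]([CH-:9][CH:8]=[CH2:3])=[CH2:1])ccn1>>c1cc([N:2]2[CH:9]=[CH:8][CH2:3][CH2:1]2)ccn1`. The step drawn here, read from left to right, is a 1,5-electrocyclisation of a C-vinyl azomethine ylide. The pyridyl group is joined to N2 through the ring carbon para to its ring nitrogen. On the reactant side N2 bears the formal positive charge and has a drawn double bond to C1, a methylene end. C9 bears the formal negative charge and one hydrogen. C8 carries one hydrogen and a drawn double bond to C3, the second methylene end. These five atoms make an open chain from C1 to C3 through N2, C9 and C8. On the product side the same five atoms make a five-membered ring, and no atom has a formal charge. One bond forms, C1-C3, and none breaks. N2-C1 drops to a single bond, C8-C3 drops to a single bond, and C9-C8 rises to a double bond. C9 and C8 are the two ring carbons with one hydrogen each, while C1 and C3 are ring methylene groups. N2 stands in the ring between C1 and C9. All energies are electronic energies in the gas phase; reaction energies are differences between the reactant and the product, each at its lowest located minimum; one set of geometries, optimised at B3LYP-D3(BJ)/def2-SVP, serves both levels. From B3LYP-D3(BJ)/def2-SVP to B3LYP-D3(BJ)/def2-TZVP this step's reaction energy goes from -46.6 kcal/mol to -43.7 kcal/mol: a shift of +2.9 kcal/mol. For this class (124 counted steps), the median shift is +2.9 kcal/mol and eight of ten fall between +2.3 kcal/mol and +3.9 kcal/mol; this step is among those counted and lies inside that span. Given a further step of the class, add 2.9 kcal/mol to its reaction energy at B3LYP-D3(BJ)/def2-SVP to estimate the one at B3LYP-D3(BJ)/def2-TZVP, with a margin of 1.0 kcal/mol, as far as that span reaches from the median; such a margin covers the move from one level to the other and says nothing of the error left at the second. On this step -46.6 kcal/mol plus 2.9 kcal/mol gives -43.7 kcal/mol, which is the value computed at B3LYP-D3(BJ)/def2-TZVP to the tenth.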